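The methyl member is `Cl[C:5]#[N+:6][N-:4]c1ccccc1.C[CH:3]=[CH2:9]>>C[C@H:3]1[N:4](c2ccccc2)[N:6]=[C:5](Cl)[CH2:9]1`, and the carbamoyl member is `Cl[C:5]#[N+:6][N-:4]c1ccccc1.NC(=O)[CH:3]=[CH2:9]>>NC(=O)[C@@H:3]1[N:4](c2ccccc2)[N:6]=[C:5](Cl)[CH2:9]1`.

The pair shown is made of two reactions of a single class: each time, from left to right as drawn, a 1,3-dipolar cycloaddition of a nitrile imine to an alkene.

One thing separates the two drawings: the group on C3, a methyl group in the methyl member and a carbamoyl group, bound through its carbonyl carbon, in the carbamoyl member. The left-hand side of each reaction holds two separate molecules. One of them is common to both members, `Cl[C:5]#[N+:6][N-:4]c1ccccc1`: a chain of C5, N6 and N4 with chlorine on C5 and a phenyl ring on N4, a formal plus charge on N6 and a formal minus charge on N4. The other is the alkene, `[CH2:9]=[CH:3]C` in the methyl member and `[CH2:9]=[CH:3]C(N)=O` in the carbamoyl member, with its methylene end C9 double-bonded to C3. The right-hand side of each reaction holds one molecule, `C[C@@H:3]1[CH2:9][C:5](Cl)=[N:6][N:4]1c1ccccc1` in the methyl member and `NC(=O)[C@H:3]1[CH2:9][C:5](Cl)=[N:6][N:4]1c1ccccc1` in the carbamoyl member, with a five-membered ring of C3, N4, N6, C5 and C9. Two bonds stand there that the left-hand side lacks: C5-C9 and N4-C3. No bond is gone outright. C9-C3 drops to a single bond. C5-N6, drawn triple on the left, is drawn double in the ring, and the formal charges on N6 and N4 are gone. The changed group stands directly on C3, an atom whose bonds change: on the left it is on a carbon of the alkene double bond, on the right on the ring carbon bound to N4 and C9.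

Neither the kind of energy nor the level changes: each number is an electronic reaction energy at B3LYP-D3(BJ)/def2-SVP; the same structures, those optimised in the gas phase, are used in both media; for both members the reaction energy is taken between the separate, relaxed molecules of the two sides, right-hand side less left-hand side; lower means further towards the negative; at 1.0 kcal/mol or less apart, two reaction energies are too close to call.

In the gas phase, -71.6 kcal/mol is computed as the reaction energy of the methyl member, -72.1 kcal/mol as that of the carbamoyl member; the two differ by 0.5 kcal/mol: too close to call.

Taken in a conductor-like polarizable continuum model of acetonitrile, the reaction energy is -72.5 kcal/mol in the methyl member's case and -70.4 kcal/mol in the carbamoyl member's: the methyl member is lower in reaction energy by 2.1 kcal/mol.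

The difference, the carbamoyl member's reaction energy less the methyl member's, is what a formal exchange would cost or give: the carbamoyl member's reaction forwards together with the methyl member's backwards.

The methyl member's reaction energy shifts by -0.9 kcal/mol between the gas phase and the conductor-like model of acetonitrile; the carbamoyl member's shifts by +1.7 kcal/mol; the difference was -0.5 kcal/mol and becomes +2.1 kcal/mol: a change of 2.6 kcal/mol.

For 149 counted pairs from 178 reactions of the class, the median shift of a reaction energy is 1.1 kcal/mol in size, the median change of a difference 0.8 kcal/mol; eight in ten differences change by 1.2 kcal/mol or less; 101 pairs can be ranked in the gas phase, and in the conductor-like model of acetonitrile the ranking is unchanged in 87, reversed in none and lost, as too close, in 14; this pair is one of the pairs counted for the class.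

Given a further pair from this class, estimate the difference in the conductor-like model of acetonitrile by the one in the gas phase; eight times out of ten the two lie within 1.2 kcal/mol; in 87 of the 101 ranked pairs the lower member stays the same; for a single reaction energy the median shift is 1.1 kcal/mol: above a difference's 0.8 kcal/mol, yet under twice that; the counts compare one setting with the other and give no verdict on the continuum model.

In this pair the difference changes by 2.6 kcal/mol, outside the rule's 1.2 kcal/mol; no ranking can be given in the gas phase; in the conductor-like model of acetonitrile the methyl member is the lower.

How often such an estimate holds was counted on some computed cases of the class; for further cases it may hold less often.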